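On seeing the structures, the forecaster thought of a methyl group handed from one carbon to another while a carbon-carbon bond gives way. The forecaster reasoned that such a shift of a saturated carbon should be intrinsically hard, since the methyl carbon would have to bridge two carbons held apart by a third. It reasoned that the bonding orbital of the methyl group would be spread between a breaking and a forming bond, and that a four-centre arrangement would be electronically disfavoured. The forecaster judged that the amide carbon would help only slightly by accepting the incoming methyl group, and that the imine nitrogen would do no more for the developing cumulene. A very high barrier was therefore expected. For the geometry, the forecaster pictured the methyl group roughly in the middle between its two partners. The new bond to the amide carbon was expected to be long, and the bond between the methine carbon and the amide carbon was expected to be stretched well beyond a single bond. The forecaster concluded that the constrained bridging geometry would dominate the barrier, and that the transition state should therefore be central.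

The drawn structures fix the bookkeeping. The reactant is `[H]/N=[C:6](\[CH3:1])[CH:8](C)[C:5](N)=O`, in which the imine carbon C6 carries the methyl carbon C1 and is bonded to the methine carbon C8, which in turn carries the amide carbon C5. The products are `C[CH:8]=[C:6]=N` and `N[C:5](=O)[CH3:1]`. Between reactant and products C1-C5 forms, C8-C5 breaks and C1-C6 breaks, while C8-C6 rises to a double bond. The four reacting atoms C1, C6, C8 and C5 form a ring at the saddle point.

For the geometry of that ring the calculation gives lengths of 1.93 Å for C1-C5 and 1.58 Å for C8-C5 and 2.31 Å for C1-C6 at the transition state. A statement on how much bonding these distances carry needs a definition: the bond orders are of Wiberg's kind, in the IAO basis and the charges are IAO charges, at B3LYP-D3(BJ)/def2-SVP on the data set's geometries. For the methyl carbon and its two partners the calculation gives a bond order of 0.22 for C1-C6 at the transition state and a bond order of 0.54 for C1-C5. By both length and bond order, the methyl group lies further towards C5 than the roughly midway position that the forecaster pictured. The remaining ring bonds show a bond order of 0.83 for C8-C5 and a bond order of 1.08 for C8-C6. Expressed as shares of the change between reactant and products: C1-C6 has made 79% of its change in bond order, C1-C5 has made 56% of its change in bond order, and C8-C5 has made 11% of its change in bond order. On average the three forming and breaking bonds stand at 49% of their change in bond order. The charges at the ring atoms include C1 with a charge of -0.55 e and C5 with a charge of 0.41 e.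

The question of height comes next, and it needs a convention: unless something else is named, an energy here is an electronic energy at B3LYP-D3/TZVP in the gas phase, and a barrier is counted from the reactant as the data set optimised it on its own. The RGD1 data set reports no path followed from this saddle point at a DFT level; it assigned the saddle point to this reaction with a trained classifier; the energies, at B3LYP-D3/TZVP, are the set's own, and the bond orders and charges are ours, at B3LYP-D3(BJ)/def2-SVP on the set's geometries. For the forward direction the calculation gives a 103.9 kcal/mol barrier in electronic energy at B3LYP-D3/TZVP in the gas phase (above the reactant as the data set optimised it on its own). The balance of the two sides is a reaction energy of 30.2 kcal/mol in electronic energy at B3LYP-D3/TZVP in the gas phase (between the molecules of the two sides, each as the data set optimised it on its own). For the back reaction the calculation gives a reverse barrier in electronic energy at B3LYP-D3/TZVP in the gas phase (above the separate products, each as the data set optimised it on its own) that comes to 73.8 kcal/mol.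

On the barrier: the blind forecast of 68.0 kcal/mol for the barrier in electronic energy at B3LYP-D3/TZVP in the gas phase (above the reactant as the data set optimised it on its own) came out 35.9 kcal/mol too low. On the bond to the methyl carbon: the blind forecast of 2.10 Å for C1-C5 at the transition state came out 0.17 Å too long. On the bond between methine and amide carbon: the forecast of 2.05 Å for C8-C5 came out 0.47 Å too long. On the position of the saddle point: the blind forecast that the transition state would be central holds: this is a central transition state.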